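Start with the groups in `CC[NH+:9](CC)[BH3-:1].C[N:6]=[CH2:3]>>CC[N:9](CC)[BH2:1].C[NH:6][CH3:3]`: two ethyl groups sit on N9, one methyl group sits on N6, and C3 is a methylene end. The step drawn here, read from left to right, is a transfer of two hydrogens from an amine borane to an imine. What is each molecule, then? On the left you have `[BH3-:1][NH+:9](CC)CC`, the amine borane, drawn with a formal plus charge on N9 and a formal minus charge on B1, and `[CH2:3]=[N:6]C`, the imine, drawn with a double bond between C3 and N6. And on the right? You find `[BH2:1][N:9](CC)CC`, an aminoborane drawn neutral at N9 and B1, and `C[NH:6][CH3:3]`, dimethylamine. Which bonds are gone on the product side? Two, both in the amine borane: H9-N9 breaks, which takes H9 off nitrogen, and B1-H1 breaks, which takes H1 off boron. Which bonds are new? Two, both in the former imine: H9-N6 forms at nitrogen, and H1-C3 forms at carbon. The C3-N6 bond drops to a single bond. A single level serves throughout, B3LYP-D3(BJ)/def2-SVP in the gas phase, for geometries and harmonic frequencies too; in this class two molecules become two others; both reaction energies are taken between the separate, relaxed molecules of the two sides, the reactant side's energy being taken off the product side's. This step has an electronic reaction energy of -28.8 kcal/mol; with zero-point energy it stands at -27.6 kcal/mol: a correction of +1.2 kcal/mol. Zero-point energy is what vibrations hold even at absolute zero: the correction is the product side's zero-point energy less the reactant side's. For the 2,071 computed steps of whatever class in which two molecules become two others, the largest with 23 non-hydrogen atoms, the median of the corrections is +1.2 kcal/mol and four in five fall between -0.2 kcal/mol and +1.8 kcal/mol; so a step of no known class is estimated by its electronic reaction energy plus 1.2 kcal/mol, with 1.4 kcal/mol as the margin. A step run backwards has the opposite correction, though, so that estimate holds only for steps like those counted. In this one class 127 steps are counted: median correction +1.7 kcal/mol, four fifths of them between +1.3 kcal/mol and +2.1 kcal/mol; this step's own correction lies under that range. The reaction energy with zero-point energy of a further step of this class is estimated by its electronic reaction energy plus 1.7 kcal/mol, the margin being 0.4 kcal/mol, as far as that range reaches from the median; what the margin covers is the correction's spread, not the error of a reaction energy. For this step the coarser estimate, -27.6 kcal/mol, meets the computed value to the tenth. With the class known, -28.8 kcal/mol plus 1.7 kcal/mol comes to -27.1 kcal/mol, which leaves 0.5 kcal/mol to the computed -27.6 kcal/mol, outside the class's margin of 0.4 kcal/mol; on this step the rule by the count of molecules is the closer of the two.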